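Two bonds have to be made in `[CH2:9]=[S+:6][O-:1].N#C[C:2]#[C:4]C#N>>N#C[C:2]1=[C:4](C#N)[O:1][S:6][CH2:9]1`, C9-C2 and O1-C4. Nothing drawn on the left breaks outright. Two drawn bonds give up order instead: C9-S6 drops to a single bond, and C2-C4 drops to a double bond. S6-O1 is drawn as a single bond on both sides of the arrow. The left-hand partner is a chain of three heavy atoms, with the methylene end C9 double-bonded to S6 and the terminal oxygen O1 singly bonded to S6. As drawn, S6 bears a formal positive charge and O1 a formal negative charge, and the two cancel, so this partner is neutral overall. The right-hand partner is an alkyne with a cyano group on each of its carbons, C2 and C4. The two ends of that triple bond are equivalent as drawn, so the labels C2 and C4 mark nothing beyond which end meets C9 and which end meets O1. The chain ends C9 and O1 take on new neighbours, while S6, in the middle, gains none. Three atoms from one partner and two from the other make up a five-membered ring in the product, running C2, C4, O1, S6, C9 and back to C2. In that ring S6 links O1 and C9 by single bonds, and neither S6 nor O1 carries a formal charge. C9 keeps its two hydrogens, and C2 and C4 each keep their cyano group. Counting a double bond as two and a triple bond as three, the bond count among the five labelled atoms is six on each side of the arrow: what C9-S6 and C2-C4 give up, C9-C2 and O1-C4 take on. Every atom of both partners ends up in the product, and no fragment leaves. At the saddle point of this step, the reacting atoms form a ring of five atoms. Energies are electronic, at B3LYP-D3(BJ)/def2-SVP; the barrier is counted from the complex of the two partners; each number in a solvent rests on single points at the gas-phase geometries and is set against the gas phase; 0.5 kcal/mol or less counts as about the same. The calculation finds a barrier of 16.2 kcal/mol in the gas phase for this step. For acetonitrile, the conductor-like model lowers the barrier by 1.3 kcal/mol; SMD lowers it by 2.0 kcal/mol. For toluene, the conductor-like model lowers the barrier by 0.7 kcal/mol; SMD lowers it by 1.1 kcal/mol. Of the two solvents in the conductor-like model, acetonitrile gives the lower barrier, by 0.6 kcal/mol. By charge is meant the IAO charge. The labelled atoms are the methylene carbon C9, the sulfur S6, the oxygen O1 and the alkyne carbons C2 and C4: C9-C2 and O1-C4 form, C9-S6 drops to a single bond, C2-C4 drops to a double bond, and S6-O1 is drawn single on both sides. Signs aside, the labelled atoms bear 0.33 e less charge at the transition state than at the reactant end of the path. In every 100 steps computed alike whose labelled atoms bear over 0.10 e less charge, signs aside, at the transition state, acetonitrile in the conductor-like model lowers the barrier in 30, raises it in 35 and leaves it about the same in 35: this step belongs to the 30 with the lower barrier; in SMD acetonitrile lowers this step's barrier.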